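Question: for the step `Br[C:4]([CH:7]=[CH2:9])=[CH2:8].C[C:1](C)=[CH:2]C(=O)C(F)(F)F>>C[C:1]1(C)[CH2:9][CH:7]=[C:4](Br)[CH2:8][C@H:2]1C(=O)C(F)(F)F`, what barrier and what reaction energy does each level of theory give when the structures all come from a single optimisation level, and how far does each barrier lie from the value at that level?

Two bonds have to be made: C9-C1 and C8-C2. They join C9 and C8, the methylene ends of `[CH2:9]=[CH:7][C:4](=[CH2:8])Br`, to C1 and C2, the carbons of the double bond in `C[C:1](C)=[CH:2]C(=O)C(F)(F)F`. Nothing breaks outright. In the drawn structures C9-C7 drops to a single bond, C4-C8 drops to a single bond and C1-C2 drops to a single bond, while C7-C4 rises to a double bond. C1 carries the two methyl groups, C2 the trifluoroacetyl group and C4 the bromine. The drawn product `C[C:1]1(C)[CH2:9][CH:7]=[C:4](Br)[CH2:8][C@H:2]1C(=O)C(F)(F)F` holds a ring of six carbons: C1, C9, C7, C4, C8 and C2.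

The step drawn here, read from left to right, is a Diels-Alder reaction.

The saddle point of this step and the minima on both sides were optimised at B3LYP-D3(BJ)/def2-SVP in the gas phase, and every other level here is a single point on those geometries. At the saddle point the reacting atoms form a ring of six atoms, and the shape is endo, with the trifluoroacetyl carbonyl group s-cis to the C1-C2 double bond. Two things are open. What barrier does each level give for this one saddle point? And how far does each number lie from the one at the level where the geometries were found?

Unless something else is named, barriers are counted from the separated molecules and given in electronic energy, in the gas phase, at B3LYP-D3(BJ)/def2-SVP.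

The starting point is the level of the geometries, where the calculation gives a 14.0 kcal/mol barrier above the separated molecules, in electronic energy at B3LYP-D3(BJ)/def2-SVP in the gas phase. The second level on the same basis set comes out with a 12.6 kcal/mol barrier above the separated molecules, in electronic energy at PBE0-D3(BJ)/def2-SVP//B3LYP-D3(BJ)/def2-SVP in the gas phase. Three further levels share another basis set. The one with the functional of the geometries yields a 19.0 kcal/mol barrier above the separated molecules, in electronic energy at B3LYP-D3(BJ)/def2-TZVP//B3LYP-D3(BJ)/def2-SVP in the gas phase. Beside it stands a 20.7 kcal/mol barrier above the separated molecules, in electronic energy at M06-2X/def2-TZVP//B3LYP-D3(BJ)/def2-SVP in the gas phase. The remaining level of the three gives a 21.2 kcal/mol barrier above the separated molecules, in electronic energy at ωB97M-V/def2-TZVP//B3LYP-D3(BJ)/def2-SVP in the gas phase.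

Now the reaction energies, with the levels in the same order. The geometries' own level gives a reaction energy that comes to -40.9 kcal/mol between the separate, relaxed molecules of the two sides, in electronic energy at B3LYP-D3(BJ)/def2-SVP in the gas phase. Its partner on the same basis set has a reaction energy that comes to -50.7 kcal/mol between the separate, relaxed molecules of the two sides, in electronic energy at PBE0-D3(BJ)/def2-SVP//B3LYP-D3(BJ)/def2-SVP in the gas phase. On the other basis set, the computed values start with a reaction energy that comes to -32.3 kcal/mol between the separate, relaxed molecules of the two sides, in electronic energy at B3LYP-D3(BJ)/def2-TZVP//B3LYP-D3(BJ)/def2-SVP in the gas phase. The next entry is a reaction energy that comes to -40.4 kcal/mol between the separate, relaxed molecules of the two sides, in electronic energy at M06-2X/def2-TZVP//B3LYP-D3(BJ)/def2-SVP in the gas phase. The series closes with a reaction energy that comes to -42.9 kcal/mol between the separate, relaxed molecules of the two sides, in electronic energy at ωB97M-V/def2-TZVP//B3LYP-D3(BJ)/def2-SVP in the gas phase.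

That leaves the distance of each barrier from the value at the level of the geometries. On the shared basis set, in electronic energy in the gas phase, the change from B3LYP-D3(BJ)/def2-SVP to PBE0-D3(BJ)/def2-SVP//B3LYP-D3(BJ)/def2-SVP lowers the barrier, counted from the separated molecules, by 1.4 kcal/mol. Turning to the other basis set, in electronic energy in the gas phase, the change from B3LYP-D3(BJ)/def2-SVP to B3LYP-D3(BJ)/def2-TZVP//B3LYP-D3(BJ)/def2-SVP raises the barrier, counted from the separated molecules, by 5.0 kcal/mol. For the second level there, in electronic energy in the gas phase, the change from B3LYP-D3(BJ)/def2-SVP to M06-2X/def2-TZVP//B3LYP-D3(BJ)/def2-SVP raises the barrier, counted from the separated molecules, by 6.7 kcal/mol. Finally, in electronic energy in the gas phase, the change from B3LYP-D3(BJ)/def2-SVP to ωB97M-V/def2-TZVP//B3LYP-D3(BJ)/def2-SVP raises the barrier, counted from the separated molecules, by 7.2 kcal/mol.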